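Question: how does the step `C1CC1C[C:1](CC1CC1)=[O+:4][O-:5].[NH3:2]>>C1CC1C[C:1](CC1CC1)([O:4][OH:5])[NH2:2]` proceed, bond by bond, and what does it cost?

Answer: C1-N2 and O5-H2 have to form, and N2-H2 has to break. C1-O4, drawn double, drops to a single bond. The step drawn here, read from left to right, is an addition of an N-H bond across a carbonyl oxide. Partner A is `[O-:5][O+:4]=[C:1](CC1CC1)CC1CC1`, which bears C1, O4 and O5, and partner B is `[NH3:2]`, which bears N2 and H2. Partner A has two three-membered rings, each joined through a methylene group. Both methylene groups sit on C1, O4 carries the formal positive charge and O5 carries the formal negative charge. In the product, C1 bears N2 and O4, O4 stays bonded to O5, and O5 carries the former H2.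

Two things are open. Does nitrogen reach carbon while H2 is still on N2, or does the hydrogen move first? And which partner gives up electrons to the other?

For the geometry of the saddle point, the optimised structure has lengths of 2.05 Å for C1-N2 and 1.84 Å for O5-H2 and 1.05 Å for N2-H2 at the transition state. How far has each bond come? Bond orders are Wiberg bond orders in the IAO basis and charges are IAO charges, at B3LYP-D3(BJ)/def2-SVP. C1-N2 has made 35% of its change in bond order at the transition state, while O5-H2 has made 10% of its change in bond order. N2-H2 has made 11% of its change in bond order. Along the path N2-H2 lags behind C1-N2, and along the path the bonds change in one stage. The saddle point is early.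

On the electrons, the path carries N2 with a charge of -0.72 e at the reactant end of the path and then N2 with a charge of -0.58 e at the transition state.

Energies come next, and energies are given in free energy (low modes after Grimme, 1 M) at ωB97M-V/def2-TZVP//B3LYP-D3(BJ)/def2-SVP in the gas phase and a barrier is counted from the complex of the two partners, unless something else is named. For the frontier orbitals, the gap from the HOMO of partner A to the LUMO of partner B at B3LYP-D3(BJ)/def2-SVP, 7.4 eV, is larger than the gap from the HOMO of partner B to the LUMO of partner A at B3LYP-D3(BJ)/def2-SVP, 5.3 eV. What does it cost to bend each partner into shape? The electronic distortion energy of partner B at B3LYP-D3(BJ)/def2-SVP in the gas phase, 1.7 kcal/mol, is smaller than that of partner A, 13.6 kcal/mol.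

How high is the climb? The calculation gives a 7.2 kcal/mol barrier above the complex of the two partners, in free energy (low modes after Grimme, 1 M) at ωB97M-V/def2-TZVP//B3LYP-D3(BJ)/def2-SVP in the gas phase. Where does the step end? It closes with a reaction energy that comes to -29.6 kcal/mol between the minima at the two ends of the path, in free energy (low modes after Grimme, 1 M) at ωB97M-V/def2-TZVP//B3LYP-D3(BJ)/def2-SVP in the gas phase.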